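I write the step down and read off its bonds: `C=C[C:3]#[N+:1][O-:5].CC(C)(Br)[CH:7]=[O:6]>>C=C[C:3]1=[N:1][O:5][C@H:7](C(C)(C)Br)[O:6]1`. Two bonds have to form, C3-O6 and O5-C7. No bond breaks as drawn. O6-C7 drops to a single bond. C3-N1 is drawn triple on the left and double on the right. I commit to the atom map now. O6, the carbonyl oxygen, goes to C3, the carbon that bears the vinyl group. O5, the oxygen with the formal negative charge, goes to C7, the carbonyl carbon. The formal charges on N1 and O5 are gone in the product. The new ring has five atoms: C3, N1, O5, C7 and O6. C7 ends up with two oxygens, its hydrogen and the carbon that bears the bromine. The vinyl group stays as it is.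

As drawn, from left to right, this step is a 1,3-dipolar cycloaddition of a nitrile oxide to a carbonyl group.

Four things are open. How high is the saddle point? From which starting point do I count it? What happens to that number when the geometries stay and the method changes? Where does the step end? I take them in turn.

Energies need a convention, and here energies are given in electronic energy at ωB97M-V/def2-TZVP//B3LYP-D3(BJ)/def2-SVP in the gas phase, unless something else is named, and a barrier is counted from the separated molecules. The calculation finds a barrier of 8.7 kcal/mol in electronic energy above the separated molecules at ωB97M-V/def2-TZVP//B3LYP-D3(BJ)/def2-SVP in the gas phase.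

Now the starting point. The two partners can form a complex, and that minimum is a zero of its own. The same saddle point carries a barrier of 15.8 kcal/mol in electronic energy above the complex of the two partners at ωB97M-V/def2-TZVP//B3LYP-D3(BJ)/def2-SVP in the gas phase.

I want the distance between the two zeros as well. For that I go to the method of the geometries themselves. Counted from the complex of the two partners the barrier in electronic energy at B3LYP-D3(BJ)/def2-SVP in the gas phase is 9.8 kcal/mol higher than counted from the separated molecules. One caution: in a basis of this size each partner borrows the other's basis functions once the two are close, which lowers the complex and the transition state by a few kcal/mol against the separated molecules (basis-set superposition).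

Next I keep the structures and change the energy method. I set all the values side by side. With the saddle point and the minima on both sides kept as optimised at B3LYP-D3(BJ)/def2-SVP, the barrier in electronic energy above the separated molecules in the gas phase comes to 6.3 kcal/mol at B3LYP-D3(BJ)/def2-SVP, 10.9 kcal/mol at B3LYP/6-31G(d), 9.3 kcal/mol at B3LYP-D3(BJ)/def2-TZVP, 13.0 kcal/mol at ωB97X-D/def2-TZVP and 8.7 kcal/mol at ωB97M-V/def2-TZVP.

Now each change on its own, measured against the method of the geometries. One case: going from B3LYP-D3(BJ)/def2-SVP to B3LYP/6-31G(d)//B3LYP-D3(BJ)/def2-SVP, in electronic energy in the gas phase, raises the barrier, counted from the separated molecules, by 4.6 kcal/mol. Another case: going from B3LYP-D3(BJ)/def2-SVP to B3LYP-D3(BJ)/def2-TZVP//B3LYP-D3(BJ)/def2-SVP, in electronic energy in the gas phase, raises the barrier, counted from the separated molecules, by 3.0 kcal/mol. The third case: going from B3LYP-D3(BJ)/def2-SVP to ωB97X-D/def2-TZVP//B3LYP-D3(BJ)/def2-SVP, in electronic energy in the gas phase, raises the barrier, counted from the separated molecules, by 6.7 kcal/mol.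

The last question is where the step leads. The step has a reaction energy in electronic energy between the minima at the two ends of the path at B3LYP-D3(BJ)/def2-SVP in the gas phase that comes to -25.5 kcal/mol. The path shows a reaction energy in electronic energy between the minima at the two ends of the path at ωB97M-V/def2-TZVP//B3LYP-D3(BJ)/def2-SVP in the gas phase that comes to -36.3 kcal/mol.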